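`[N-:2]=[N+:7]=[O:9].C[Si](C)(C)[C:3](C)=[CH2:4]`

Both reactions use the same small molecule, `[N-]=[N+]=O`, and both alkenes have a methyl group on C3 and a bare methylene end at C4. I draw the trimethylsilyl member as a whole: `[N-:2]=[N+:7]=[O:9].C[Si](C)(C)[C:3](C)=[CH2:4]>>C[Si](C)(C)[C@@:3]1(C)[N:2]=[N:7][O:9][CH2:4]1`. Two bonds form, O9-C4 and N2-C3. The double bond C4-C3 drops to a single bond, and O9-N7 drops to a single bond. The new ring has five atoms: C3, N2, N7, O9 and C4.

Now the one difference. In the acetyl member the alkene is `[CH2:4]=[C:3](C)C(C)=O`, with an acetyl group where the trimethylsilyl group stands. Both groups sit directly on C3. That carbon is a reacting atom: it takes on the new bond to N2. So the change is right at the reaction centre.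

I write down what is open. How high is each barrier? What does each new bond look like at the transition state? What charge does C3 carry there? Where does each step end? I leave those open and take them in turn.

Barrier comes up now. Unless something else is named, an energy here is an electronic energy at ωB97M-V/def2-TZVP on geometries from B3LYP-D3(BJ)/def2-SVP in the gas phase and a barrier is counted from the separated molecules. For this swap on C3, from the acetyl member to the trimethylsilyl member the barrier in electronic energy above the separated molecules at ωB97M-V/def2-TZVP//B3LYP-D3(BJ)/def2-SVP in the gas phase goes down by 1.9 kcal/mol, from 29.2 kcal/mol to 27.3 kcal/mol.

On to the transition states. At each one the reacting atoms form a ring of five atoms, and the acetyl member's is s-cis. For the bonds and atoms I read next, the bond orders are of Wiberg's kind, in the IAO basis and the charges are IAO charges, at B3LYP-D3(BJ)/def2-SVP.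

The group sits on C3. The bond to ask about now is N2-C3. N2-C3 at the transition state of the trimethylsilyl member, 2.04 Å, is shorter than that bond at the transition state of the acetyl member, 2.08 Å. Then I go to the other new bond, O9-C4, at the methylene end. O9-C4 at the transition state of the trimethylsilyl member, 2.05 Å, is longer than that bond at the transition state of the acetyl member, 1.99 Å. I keep both comparisons in mind and move on.

Where do these saddle points stand on the path? The transition state is central in both members.

Next I look at the atom that carries the group. The charge on C3 at the transition state of the acetyl member, -0.03 e, is more positive than that at the transition state of the trimethylsilyl member, -0.23 e. I check the atom at the other end of that forming bond, N2. The charge on N2 at the transition state of the acetyl member, -0.17 e, and that at the transition state of the trimethylsilyl member, -0.18 e, are about the same.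

Where does each step end? The trimethylsilyl member ends in `C[C@@]1([Si](C)(C)C)CON=N1`, the acetyl member in `CC(=O)[C@]1(C)CON=N1`. The reaction energy in electronic energy between the separate, relaxed molecules of the two sides at ωB97M-V/def2-TZVP//B3LYP-D3(BJ)/def2-SVP in the gas phase for the trimethylsilyl member, -12.3 kcal/mol, is lower than that for the acetyl member, -9.4 kcal/mol.

I return to the transition states with one plain question. Does the O9-C4 distance at the transition state go along with the barrier here?

In this pair the lower barrier in electronic energy above the separated molecules at ωB97M-V/def2-TZVP//B3LYP-D3(BJ)/def2-SVP in the gas phase goes with the longer O9-C4 distance at the transition state.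

One more comparison remains. The barrier in electronic energy above the separated molecules at B3LYP-D3(BJ)/def2-SVP in the gas phase for the trimethylsilyl member, 21.6 kcal/mol, is lower than that for the acetyl member, 24.1 kcal/mol.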